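The bonds to be made and broken are read off the labelled atoms of `C[C@H:8]1[CH:4]=[C:2](c2cccc([N+](=O)[O-])c2)[CH2:7][C:9](=O)[O:1]1>>C/[CH:8]=[CH:4]/[C:2](c1cccc([N+](=O)[O-])c1)=[CH2:7].O=[C:9]=[O:1]`. As drawn, from left to right, this step is a retro-hetero-Diels-Alder loss of carbon dioxide from a 3,6-dihydro-2-pyranone to a diene. The reactant is a six-membered ring of C8, C4, C2, C7, C9 and O1, with a carbon-carbon double bond between C2 and C4 and a carbonyl group at C9, whose exocyclic oxygen carries no label. O1 joins C9 to C8, and this link is the cyclic ester of the ring. Two bonds break: C7-C9 and C8-O1. No pair of atoms that is unbonded in the reactant is bonded in the products. In the drawing, C7-C2 rises to a double bond, C4-C8 rises to a double bond, C2-C4 drops to a single bond and O1-C9 rises to a double bond. C8 is a stereocentre that bears a methyl group and one hydrogen; C4 bears one hydrogen; C2 bears a phenyl ring with a nitro group in the meta position; C7 is a methylene group. The diene `[CH2:7]=[C:2](/[CH:4]=[CH:8]/C)c1cccc([N+](=O)[O-])c1` has C7 as its terminal methylene, and its C4-C8 double bond is drawn trans, with the methyl group and C2 on opposite sides. The stereocentre at C8 is gone in this product. The second product, `O=[C:9]=[O:1]`, contains C9, O1 and the carbonyl oxygen of the reactant.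
A solvent model enters by single points alone, on the geometries optimised in the gas phase; each barrier stands above the reactant at its lowest located minimum; the level is B3LYP-D3(BJ)/def2-SVP throughout, and the kind of energy is electronic. This step has a barrier of 32.7 kcal/mol in the gas phase and one of 31.7 kcal/mol in a conductor-like polarizable continuum model of toluene, a shift of -1.0 kcal/mol with the change of medium. With 493 steps of this class counted, the median shift of the barrier is -1.2 kcal/mol; eight of ten lie between -2.2 kcal/mol and -0.4 kcal/mol; this step is one of the counted; it lies within that span. When a further step of the class is taken up, the barrier in the conductor-like model of toluene is estimated as the one in the gas phase less 1.2 kcal/mol; the margin that goes with the estimate is 1.0 kcal/mol, the span's greatest distance from the median; the margin speaks of the shift alone and leaves open whether the continuum model is right; with 1.0 kcal/mol of margin on 1.2 kcal/mol, eight cases of ten share the sign of the shift, while its size runs from -2.2 kcal/mol to -0.4 kcal/mol. This step's barrier by the rule is 32.7 kcal/mol less 1.2 kcal/mol, which is 31.5 kcal/mol, while the conductor-like model of toluene gives 31.7 kcal/mol; the gap, 0.2 kcal/mol, lies inside the margin; without the 1.2 kcal/mol of the rule the gap is 1.0 kcal/mol.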